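Bonds to sort out for this step, labels as drawn: `[C:2]([O:6][C:1](N(c1c(c(n(O)c([nH]1)=O)=O)C(=O)Nc1cccc2c1cccc2)c1ccccc1)=[O:8])([CH3:3])(C)C>>C[C:2](=[CH2:3])C.c1cccc(c1)N([C:1](=[O:6])[OH:8])c1[nH]c(n(O)c(c1C(=O)Nc1c2c(ccc1)cccc2)=O)=O`. O8-H3 has to form; C2-O6 and C3-H3 have to break. This is a loss of isobutene from a tert-butyl carbamate.

What sits on these atoms? C2 is a quaternary carbon: it bears two methyl groups, C3 and O6. C3 is a third methyl carbon, and H3 is one of its hydrogens. O6 links C2 to C1. C1 is the carbamate carbon, carrying O6, the doubly bonded O8 and a nitrogen. That nitrogen bears a phenyl ring and a six-membered ring with two ring nitrogens, one of them carrying a hydroxyl group. The neighbouring ring carbon holds an amide with a naphthyl group.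

Comparing the two sides of the arrow: C1-O8 falls to a single bond, O6-C1 becomes a double bond, and C2-C3 becomes double. So H3 lands on the oxygen drawn as carbonyl oxygen in the reactant, and O6 becomes the carbonyl oxygen of the product.

The Wiberg bond orders were taken from GFN2-xTB.

Questions for the saddle point: how long are the three bonds there? How much bond order remains in C2-O6 and in C3-H3, and how much has O8-H3 gained? What do the bonds around C1 look like, and what about C2-C3?

For comparison, the reactant has C2-O6 at 1.47 Å at the reactant end of the path and C3-H3 measuring 1.09 Å at the path's start. The product side has O8-H3 of length 0.98 Å at the product end.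

The saddle point shows lengths of 1.48 Å for O8-H3 and 2.38 Å for C2-O6 and 1.22 Å for C3-H3 at the transition state. The two breaking bonds carry a C2-O6 bond order of 0.11 and a C3-H3 bond order of 0.57. The forming bond has an O8-H3 bond order of 0.23. Around C1 the values are a C1-O8 bond order of 1.39 and an O6-C1 bond order of 1.54. The alkene end of the picture has a C2-C3 bond order of 1.37.

Now the energy. Gas-phase electronic energy is meant, counted from the starting minimum. Behind the structures and energies stands OrbMol v2 (a neural network potential). The potential was trained to match ωB97M-V/def2-TZVPD. A small network taught on like steps at the potential's target DFT level corrected each electronic energy.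

How high is the climb? The computation gives a 37.0 kcal/mol barrier. One starting conformer stands behind the barrier.

And the products? The step comes with a reaction energy of 10.7 kcal/mol, from the first minimum to the last, where the products remain together as one complex. The electronic energies hold no zero-point energy, and a hydrogen moves in this step.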